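The same two molecules, `C/[N:2]=[N+:6](\C)[N-:5]C` and `C/[CH:7]=[CH:4]\C`, stand at the start of two rival paths, an endo path and an exo path, and the bonds that form are the same on both. The first molecule is a chain of three nitrogen atoms, N2, N6 and N5, each bearing one methyl group. The middle atom N6 carries the formal positive charge, N5 at one end carries the formal negative charge, and N2 at the other end is joined to N6 by a double bond. The second molecule is an alkene of four carbon atoms: the double bond C7-C4 has one methyl group on each carbon, and the two methyl groups stand on the same side of it.

As drawn, the endo path is `C/[N:2]=[N+:6](\C)[N-:5]C.C/[CH:7]=[CH:4]\C>>C[N:2]1[N:6](C)[N:5](C)[C@H:4](C)[C@@H:7]1C`, and the exo path is `C/[N:2]=[N+:6](\C)[N-:5]C.C/[CH:7]=[CH:4]\C>>C[N:2]1[N:6](C)[N:5](C)[C@@H:4](C)[C@H:7]1C`. Both paths end at the product `C[C@@H]1[C@H](C)N(C)N(C)N1C`. Two bonds form on each path, and each joins an end of the nitrogen chain to an alkene carbon: N2-C7 closes on one side and N5-C4 on the other. The result is a ring of five atoms, N2, N6, N5, C4 and C7. N6 takes part in neither new bond and stays joined to N2, N5 and its methyl group. In the drawn product, N2-N6 has dropped to a single bond, C7-C4 has dropped to a single bond, and the formal charges on N6 and N5 are gone.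

Wherever the progress of a bond comes up below, the bond orders are of Wiberg's kind, in the IAO basis, at B3LYP-D3(BJ)/def2-SVP. The fork leaves several questions open. How long are N2-C7 and N5-C4 at each transition state? How high does each transition state stand? Which of the two new bonds has come further on each path? And what separates the two paths in their reaction energies?

The endo path comes first. Its transition state holds the five reacting atoms in a ring. In the optimised structure, N2-C7 at the endo transition state, 2.12 Å, and N5-C4, 2.12 Å, are about the same. The exo transition state likewise holds the five reacting atoms in a ring. For this structure, N2-C7 at the exo transition state, 2.15 Å, and N5-C4, 2.15 Å, are about the same.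

With both structures in hand, the next question concerns their heights. The level is ωB97M-V/def2-TZVP//B3LYP-D3(BJ)/def2-SVP in the gas phase and the energies are given in electronic energy, unless something else is named; a barrier is counted from the separated molecules. In the calculation, going from the exo path to the endo path raises the barrier in electronic energy above the separated molecules at ωB97M-V/def2-TZVP//B3LYP-D3(BJ)/def2-SVP in the gas phase by 4.4 kcal/mol, from 24.8 kcal/mol to 29.2 kcal/mol. The exo path is favoured over the endo path, of the paths computed.

What sets the two transition states apart? The balance between the two new bonds is the place to begin, starting again with the endo structure. On this point, at the endo transition state, N2-C7 and N5-C4 are about equally far along. The same question put to the exo structure has its own answer: at the exo transition state, N2-C7 and N5-C4 are about equally far along. Set side by side, the two paths are about the same in the N2-C7 distance, the N5-C4 distance, the mean share of their change in bond order that the two forming bonds have made and the synchronicity, all at the transition state.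

The remaining question from the fork concerns the reaction energies. Both paths lead from the two starting molecules to the drawn product, and the computed values stand as follows in one comparison: the reaction energy in electronic energy between the separate, relaxed molecules of the two sides at ωB97M-V/def2-TZVP//B3LYP-D3(BJ)/def2-SVP in the gas phase on the exo path, -34.8 kcal/mol, and that on the endo path, -34.8 kcal/mol, are about the same. Read at the level of the geometry optimisation, the barrier in electronic energy above the separated molecules at B3LYP-D3(BJ)/def2-SVP in the gas phase on the exo path, 20.2 kcal/mol, is lower than that on the endo path, 23.6 kcal/mol.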